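Faced with `CC[C:7](C)=[N+:6]=[N-:2].C1COC([C:9]#[CH:1])O1>>CC[C@@:7]1(C)[N:6]=[N:2][C:9](C2OCCO2)=[CH:1]1`, the forecaster thought of the diazo carbon C7 as the nucleophilic end of the molecule. The step drawn here, read from left to right, is a 1,3-dipolar cycloaddition of a diazo compound to an alkyne. Partner A is `CC[C:7](C)=[N+:6]=[N-:2]`, which bears N2, N6 and C7, and partner B is `[CH:1]#[C:9]C1OCCO1`, which bears C1 and C9.

Read the drawing atom by atom. C7 carries a methyl and an ethyl group and is double-bonded to N6, and N6 is double-bonded to the end nitrogen N2, with a formal plus on N6 and a formal minus on N2. Partner B is a terminal alkyne: C1 carries the hydrogen, and C9 carries a ring of five atoms with two oxygens in it. On the right of the arrow, two new bonds form, C7-C1 and N2-C9, and a ring of five atoms closes: C7, N6, N2, C9 and C1. C7-N6 drops to a single bond. C1-C9 is a triple bond on the left and a double bond on the right. C7 ends up as a ring carbon with four different neighbours: the methyl, the ethyl, N6 and C1.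

The forecaster reasoned that the two alkyl groups on C7 should make that carbon more nucleophilic and raise the dipole's frontier orbital. It judged the acetal on C9 to be a weak activator of the alkyne. The forecaster concluded that the electronic match should be moderate. It reasoned that the groups on C7 and C9 should add some resistance to the approach, and that this should offset part of the help from the alkyl groups. From these points the forecaster inferred a figure for the barrier above the complex. The forecaster reasoned that the polarised dipole should keep the two new bonds unequal. The forecaster pictured C7-C1 as the shorter of the two at the transition state, with N2-C9 left long. The forecaster expected a strongly exothermic step, since two pi bonds would be traded for two sigma bonds. It concluded that the transition state should lie early, with both new bonds still far from their final lengths.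

Now to the optimised structure. At the saddle point the calculation has a C7-C1 distance of 2.25 Å at the transition state, and the forecast of 2.22 Å for C7-C1 is 0.03 Å shorter than the calculated value and counts as a hit. On the nitrogen side stands an N2-C9 distance of 2.37 Å, and the forecast of 2.60 Å for N2-C9 is 0.23 Å longer than the calculated value. At the other end of the path stand a C7-C1 distance of 1.50 Å at the product end of the path and an N2-C9 distance of 1.43 Å.

The charges are IAO charges and the bond orders are of Wiberg's kind, in the IAO basis, at B3LYP-D3(BJ)/def2-SVP. How far have the bonds come at the saddle point? The two new contacts show C7-C1 with a bond order of 0.28 at the transition state and N2-C9 with a bond order of 0.22. The bonds already present show C7-N6 with a bond order of 1.29, C1-C9 with a bond order of 2.59 and N6-N2 with a bond order of 2.28. On progress, C7-C1 has made 28% of its change in bond order, and N2-C9 has made 20% of its change in bond order. On average the two forming bonds stand at 24% of their change in bond order, with a synchronicity of 0.83 at the transition state. The blind forecast that the transition state would be early holds: the transition state is early.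

Next come the energies, and unless something else is named, an energy here is an electronic energy at ωB97M-V/def2-TZVP on geometries from B3LYP-D3(BJ)/def2-SVP in the gas phase and a barrier is counted from the complex of the two partners. The path has a single stage. Turning to the separate partners, the orbitals come out as the HOMO of partner A at -5.4 eV at B3LYP-D3(BJ)/def2-SVP and the LUMO of partner B at 0.6 eV at B3LYP-D3(BJ)/def2-SVP. The reverse pairing has the HOMO of partner B at -7.3 eV at B3LYP-D3(BJ)/def2-SVP and the LUMO of partner A at -1.0 eV at B3LYP-D3(BJ)/def2-SVP. The gap from the HOMO of partner A to the LUMO of partner B at B3LYP-D3(BJ)/def2-SVP, 6.0 eV, is smaller than the gap from the HOMO of partner B to the LUMO of partner A at B3LYP-D3(BJ)/def2-SVP, 6.3 eV. At the saddle point, partner A has given up 0.14 e of charge at the transition state, and partner B has taken up 0.14 e of charge at the transition state. Across the whole path the calculation comes to a reaction energy of -57.5 kcal/mol at ωB97M-V/def2-TZVP//B3LYP-D3(BJ)/def2-SVP in the gas phase, in electronic energy, between the minima at the two ends of the path. What remains is the height of the climb, where the calculation gives a 14.9 kcal/mol barrier at ωB97M-V/def2-TZVP//B3LYP-D3(BJ)/def2-SVP in the gas phase, in electronic energy, above the complex of the two partners. The blind forecast of 16.5 kcal/mol for the barrier in electronic energy above the complex of the two partners at ωB97M-V/def2-TZVP//B3LYP-D3(BJ)/def2-SVP in the gas phase lies 1.6 kcal/mol over the calculated value and counts as a hit.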